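What is the barrier of the step `CO[C:5]1=[N:8][C@H:9](O[Si](C)(C)C)[CH2:3]1>>CO[C:5](/[N:8]=[CH:9]/O[Si](C)(C)C)=[CH2:3]`, and what does that number become as the kind of energy and the level of theory are changed?

C3-C9 breaks, C3-C5 rises to a double bond, N8-C9 rises to a double bond, and C5-N8 drops to a single bond. The reactant `CO[C:5]1=[N:8][C@H:9](O[Si](C)(C)C)[CH2:3]1` is a four-membered ring. C5 bears the methoxy group and C9 bears the trimethylsilyloxy group. The product `[CH2:3]=[C:5](/[N:8]=[CH:9]/O[Si](C)(C)C)OC` is an open chain that carries both groups on the same atoms: C3 is now a methylene end bound to C5, and N8 stands between C5 and C9. The step drawn here, read from left to right, is a four-electron ring opening of a 1-azetine.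

The reading of the structures stops here. How high does the saddle point stand above the reactant, in which kind of energy, and how strongly does the number depend on the method? Barriers are counted from the reactant at its lowest located minimum; unless something else is named they are given in electronic energy, in the gas phase, at ωB97M-V/def2-TZVP//B3LYP-D3(BJ)/def2-SVP. On that footing the calculation gives a barrier of 27.3 kcal/mol in electronic energy above the reactant at its lowest located minimum at ωB97M-V/def2-TZVP//B3LYP-D3(BJ)/def2-SVP in the gas phase.

The bare electronic energy is the starting point, and the next question is what the vibrations of the molecule do to it. With the zero-point term included, the step has a barrier of 25.8 kcal/mol in electronic energy with zero-point energy above the reactant at its lowest located minimum at ωB97M-V/def2-TZVP//B3LYP-D3(BJ)/def2-SVP in the gas phase. In parallel, going from electronic energy to electronic energy with zero-point energy at B3LYP-D3(BJ)/def2-SVP in the gas phase lowers the barrier, counted from the reactant at its lowest located minimum, by 1.5 kcal/mol. Enthalpy comes next, and the step shows a barrier of 25.7 kcal/mol in enthalpy above the reactant at its lowest located minimum at ωB97M-V/def2-TZVP//B3LYP-D3(BJ)/def2-SVP in the gas phase. Going from electronic energy to enthalpy at B3LYP-D3(BJ)/def2-SVP in the gas phase lowers the barrier, counted from the reactant at its lowest located minimum, by 1.6 kcal/mol.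

Free energy is the next kind to place. Its harmonic form gives a barrier of 26.4 kcal/mol in free energy (harmonic, 1 atm) above the reactant at its lowest located minimum at ωB97M-V/def2-TZVP//B3LYP-D3(BJ)/def2-SVP in the gas phase. Going from electronic energy to free energy (harmonic, 1 atm) at B3LYP-D3(BJ)/def2-SVP in the gas phase moves the barrier, counted from the reactant at its lowest located minimum, by 0.9 kcal/mol, which counts as about the same. What does the treatment of the low modes do to this value? The calculation arrives at a barrier of 26.1 kcal/mol in free energy (low modes after Grimme, 1 atm) above the reactant at its lowest located minimum at ωB97M-V/def2-TZVP//B3LYP-D3(BJ)/def2-SVP in the gas phase. Going from electronic energy to free energy (low modes after Grimme, 1 atm) at B3LYP-D3(BJ)/def2-SVP in the gas phase lowers the barrier, counted from the reactant at its lowest located minimum, by 1.2 kcal/mol.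

The standard state of a free energy names the reference to which every species is referred, and for dissolved species that reference is a fixed concentration. What happens on the concentration scale? The harmonic form stands at a barrier of 26.4 kcal/mol in free energy (harmonic, 1 M) above the reactant at its lowest located minimum at ωB97M-V/def2-TZVP//B3LYP-D3(BJ)/def2-SVP in the gas phase, and the Grimme form stands at a barrier of 26.1 kcal/mol in free energy (low modes after Grimme, 1 M) above the reactant at its lowest located minimum at ωB97M-V/def2-TZVP//B3LYP-D3(BJ)/def2-SVP in the gas phase. For the first of these, going from electronic energy to free energy (harmonic, 1 M) at B3LYP-D3(BJ)/def2-SVP in the gas phase moves the barrier, counted from the reactant at its lowest located minimum, by 0.9 kcal/mol, which counts as about the same. For the second, going from electronic energy to free energy (low modes after Grimme, 1 M) at B3LYP-D3(BJ)/def2-SVP in the gas phase lowers the barrier, counted from the reactant at its lowest located minimum, by 1.2 kcal/mol.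

Now the kind of energy returns to electronic, and the geometries stay as they are. What do other levels make of the same structures? The barrier in electronic energy above the reactant at its lowest located minimum in the gas phase, always with the saddle point and the minima on both sides as optimised at B3LYP-D3(BJ)/def2-SVP, comes to 23.2 kcal/mol at B3LYP-D3(BJ)/def2-SVP, 26.9 kcal/mol at M06-2X/6-311+G(d,p), 27.9 kcal/mol at M06-2X/6-31G(d), 25.8 kcal/mol at PBE0-D3(BJ)/def2-SVP and 27.3 kcal/mol at ωB97M-V/def2-TZVP. Each of them can also be set against the level of the geometries. For the first comparison, going from B3LYP-D3(BJ)/def2-SVP to PBE0-D3(BJ)/def2-SVP//B3LYP-D3(BJ)/def2-SVP, in electronic energy in the gas phase, raises the barrier, counted from the reactant at its lowest located minimum, by 2.7 kcal/mol. For the second, going from B3LYP-D3(BJ)/def2-SVP to M06-2X/6-311+G(d,p)//B3LYP-D3(BJ)/def2-SVP, in electronic energy in the gas phase, raises the barrier, counted from the reactant at its lowest located minimum, by 3.7 kcal/mol. For the third, going from B3LYP-D3(BJ)/def2-SVP to M06-2X/6-31G(d)//B3LYP-D3(BJ)/def2-SVP, in electronic energy in the gas phase, raises the barrier, counted from the reactant at its lowest located minimum, by 4.8 kcal/mol.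

There remains the place where the step leads, the open chain. The path has a reaction energy in electronic energy between the minima at the two ends of the path at B3LYP-D3(BJ)/def2-SVP in the gas phase that comes to -7.2 kcal/mol. The step also has a reaction energy in electronic energy between the minima at the two ends of the path at ωB97M-V/def2-TZVP//B3LYP-D3(BJ)/def2-SVP in the gas phase that comes to -1.6 kcal/mol.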